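`CO[c:2]1o[cH:5][cH:1][cH:4]1.c1coc(C[CH:3]=[O:8])c1`

The ring in which the bonds change has six atoms: C5, C1, C4 and C2 of one molecule, then O8 and C3 of the other. The step as drawn is `CO[c:2]1o[cH:5][cH:1][cH:4]1.c1coc(C[CH:3]=[O:8])c1>>CO[C@@:2]12O[C@@H:5]([CH:1]=[CH:4]1)[C@@H:3](Cc1ccco1)[O:8]2`. As drawn, from left to right, this step is a hetero-Diels-Alder reaction of a diene with a heterodienophile.

What must happen in that ring? In `CO[c:2]1[cH:4][cH:1][cH:5]o1`, C5 and C2 are the two carbons next to the oxygen of the five-membered ring, and C2 carries the methoxy group. In `[O:8]=[CH:3]Cc1ccco1`, C3 and O8 make up the aldehyde group, and a methylene group links C3 to a ring of the same kind, which stays outside the bonds that change. Two bonds form: C5-C3 and C2-O8. C3-O8 drops to a single bond. C5-C1 and C4-C2 drop to single bonds, and C1-C4 rises to a double bond. In the product, the old ring oxygen bridges C2 and C5, and C2 carries three oxygens. The transition state of this path is endo.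

How high is the pass that leads there? One saddle point can carry several correct numbers, so the question has parts. Which kind of energy, which zero, which level, which medium? For the energies quoted here, the setting, unless another is named: electronic energy, ωB97M-V/def2-TZVP//B3LYP-D3(BJ)/def2-SVP, the gas phase, with a barrier measured from the separated molecules. The calculation finds a barrier of 12.0 kcal/mol at ωB97M-V/def2-TZVP//B3LYP-D3(BJ)/def2-SVP in the gas phase, in electronic energy, above the separated molecules.

What becomes of that number when the geometries stay and the method of computing the energy is exchanged? Level after level on the same structures (the saddle point and the minima on both sides, from B3LYP-D3(BJ)/def2-SVP), the barrier in electronic energy above the separated molecules in the gas phase reads 9.9 kcal/mol at B3LYP-D3(BJ)/def2-SVP, 16.0 kcal/mol at B3LYP/6-31G(d), 13.5 kcal/mol at B3LYP-D3(BJ)/def2-TZVP, 11.9 kcal/mol at M06-2X/6-311+G(d,p) and 12.0 kcal/mol at ωB97M-V/def2-TZVP.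

How far does each of these stand from the level that supplied the geometries? In electronic energy in the gas phase, the change from B3LYP-D3(BJ)/def2-SVP to B3LYP/6-31G(d)//B3LYP-D3(BJ)/def2-SVP raises the barrier, counted from the separated molecules, by 6.1 kcal/mol. In the same comparison, in electronic energy in the gas phase, the change from B3LYP-D3(BJ)/def2-SVP to B3LYP-D3(BJ)/def2-TZVP//B3LYP-D3(BJ)/def2-SVP raises the barrier, counted from the separated molecules, by 3.6 kcal/mol. Likewise, in electronic energy in the gas phase, the change from B3LYP-D3(BJ)/def2-SVP to M06-2X/6-311+G(d,p)//B3LYP-D3(BJ)/def2-SVP raises the barrier, counted from the separated molecules, by 2.0 kcal/mol.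

Where does the step lead once the saddle point is passed? The remaining question concerns the two minima at the ends of the path, the one before the new bonds and the one holding the bridged product.

The step shows a reaction energy of 3.4 kcal/mol at B3LYP-D3(BJ)/def2-SVP in the gas phase, in electronic energy, between the minima at the two ends of the path.

The same step shows a reaction energy of -3.7 kcal/mol at ωB97M-V/def2-TZVP//B3LYP-D3(BJ)/def2-SVP in the gas phase, in electronic energy, between the minima at the two ends of the path.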